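`O=[C:2]1[CH2:9][C:3](=O)C(O)C[CH2:5]1`

Here is a step that splits a six-membered diketone into two molecules: what becomes of its barrier between two kinds of calculation, and what should I allow for on a next step like it?

Start with the drawing. C2 and C3 each bear a carbonyl oxygen, C9 is the methylene carbon bonded to both of them, and C5 is a methylene carbon bonded to C2. The other ring neighbour of C3 is a carbon bearing a hydroxyl group and one hydrogen. The step as a whole is this: `O=[C:2]1[CH2:9][C:3](=O)C(O)C[CH2:5]1>>O=[C:3]1C(O)C[CH2:5]1.O=[C:2]=[CH2:9]`.

By its class are meant the steps of two public data sets, computed anew, that share its pattern of bonds formed, broken and changed in order between the same elements.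

The reactant, `O=[C:2]1[CH2:5]CC(O)[C:3](=O)[CH2:9]1`, is a cyclohexane ring with a ketone group on either side of C9 and a secondary alcohol next to C3. Going round the ring from C2, one meets C9, C3, the alcohol carbon, an unlabelled methylene carbon and C5, and C5 is bonded back to C2. The hydroxyl group stands on a carbon outside the four reacting atoms.

Two ring bonds break, C9-C3 and C5-C2, and one new bond forms, C5-C3. C9-C2 rises to a double bond. At the saddle point C2, C9, C3 and C5 form a ring of four atoms.

Two molecules come out. One has a new four-membered ring, `O=[C:3]1[CH2:5]CC1O`, in which C3 is bonded to C5 and remains a ketone carbon beside the alcohol carbon. The other is ketene, `[CH2:9]=[C:2]=O`, in which C2 bears its oxygen and a double bond to C9.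

Counted from the minimum at the reactant end of the path: electronic energies, gas phase, geometries from B3LYP-D3(BJ)/def2-SVP throughout.

From B3LYP/def2-SVP to B3LYP-D3(BJ)/def2-SVP this step's barrier goes from 93.6 kcal/mol to 93.8 kcal/mol: by +0.2 kcal/mol.

The 413 steps of its class computed alike show -0.5 kcal/mol in the median for that change, eight of ten between -1.3 kcal/mol and +0.1 kcal/mol: this step lies over the upper end of that span.

Between B3LYP/def2-SVP and B3LYP-D3(BJ)/def2-SVP the class's median move is small, -0.5 kcal/mol: on a next step of this class computed alike it is the allowance that counts: 0.8 kcal/mol around the barrier at B3LYP/def2-SVP with the median added, as in eight of ten or more of these steps.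

On this step itself 93.6 kcal/mol with the median added gives 93.1 kcal/mol, 0.7 kcal/mol from the 93.8 kcal/mol at B3LYP-D3(BJ)/def2-SVP: within that allowance; the allowance is the longer of the span's two sides, so a step beyond the span's nearer end can still lie within the allowance; taken as it is, the barrier at B3LYP/def2-SVP misses that at B3LYP-D3(BJ)/def2-SVP by 0.2 kcal/mol; this step is one of the 413 steps counted.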